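The isopropyl group of the azide `CC(C)[N:9]=[N+:2]=[N-:1]` sits on N9, at one end of the three-nitrogen chain N9, N2, N1, and N1 at the other end carries no substituent. N9 is attached to a carbon that bears two methyl groups. The alkyne `FC(F)C[C:7]#[CH:4]` also has two unlike reacting carbons: C7 bears a difluoroethyl group and C4 bears only hydrogen. The two fluorine atoms stand on the carbon beyond the methylene group, not on a reacting carbon. Each molecule therefore brings one substituted end and one bare end to the reaction.

A cycloaddition joins the two ends of the azide chain to the two alkyne carbons and closes a ring of five atoms. Two bonds form on either path, and the paths differ in how the ends are paired. The substituted carbon at terminal nitrogen path forms N9-C4 and N1-C7: `CC(C)[N:9]=[N+:2]=[N-:1].FC(F)C[C:7]#[CH:4]>>CC(C)[n:9]1[n:2][n:1][c:7](CC(F)F)[cH:4]1`. In its product, `CC(C)[n:9]1[cH:4][c:7](CC(F)F)[n:1][n:2]1`, the isopropyl and difluoroethyl groups stand on ring atoms that are not neighbours. The substituted carbon at substituted nitrogen path forms N9-C7 and N1-C4: `CC(C)[N:9]=[N+:2]=[N-:1].FC(F)C[C:7]#[CH:4]>>CC(C)[n:9]1[n:2][n:1][cH:4][c:7]1CC(F)F`. In its product, `CC(C)[n:9]1[n:2][n:1][cH:4][c:7]1CC(F)F`, the two groups stand on the neighbouring ring atoms N9 and C7. In both products the former triple bond C4-C7 is a bond of the ring.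

The forecaster reasoned that neither partner would be strongly polarised. It reasoned that the isopropyl group would act as a plain alkyl group and that the difluoroethyl group would pull electron density only mildly through its methylene. The forecaster thought that this pull would slightly favour N1 bonding to C4, but it expected the effect to be small. The forecaster pictured the difluoroethyl and isopropyl groups on adjacent ring atoms where C7 joins N9, and it expected them to pass close to one another as the new bonds formed. It expected that the branched isopropyl group would make this worse than a methyl group would. Where C4 joins N9, the two groups should lie across the ring from each other and the transition structure should be relaxed. The forecaster judged that this spatial bias would outweigh the weak electronic one. The forecaster expected that the substituted carbon at terminal nitrogen path would have the lower barrier.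

The setting, unless another is named: electronic energy, ωB97M-V/def2-TZVP//B3LYP-D3(BJ)/def2-SVP, the gas phase, with a barrier measured from the separated molecules. The blind forecast that the substituted carbon at terminal nitrogen path would have the lower barrier does not hold: the barrier in electronic energy above the separated molecules at ωB97M-V/def2-TZVP//B3LYP-D3(BJ)/def2-SVP in the gas phase on the substituted carbon at terminal nitrogen path, 19.1 kcal/mol, and that on the substituted carbon at substituted nitrogen path, 19.1 kcal/mol, are about the same.

Set side by side, the barrier in electronic energy above the separated molecules at ωB97M-V/def2-TZVP//B3LYP-D3(BJ)/def2-SVP in the gas phase of the substituted carbon at substituted nitrogen path and that of the substituted carbon at terminal nitrogen path lie 0.0 kcal/mol apart, which counts as about the same. The substituted carbon at substituted nitrogen path and the substituted carbon at terminal nitrogen path lie too close to name a winner.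

The two ring products can be compared in the same way. For these end points of the reaction, the reaction energy in electronic energy between the separate, relaxed molecules of the two sides at ωB97M-V/def2-TZVP//B3LYP-D3(BJ)/def2-SVP in the gas phase on the substituted carbon at terminal nitrogen path, -76.8 kcal/mol, is lower than that on the substituted carbon at substituted nitrogen path, -75.7 kcal/mol.

The remaining questions concern the transition states. How far have the new bonds come there, and what charges do the reacting atoms carry? By bond order is meant the Wiberg bond order in the IAO basis, by charge the IAO charge, at B3LYP-D3(BJ)/def2-SVP. The transition state is early in both paths. Within one pair of new bonds, N9-C4 and N1-C7 are about equally far along at the transition state of the substituted carbon at terminal nitrogen path. Within the other pair, at the transition state of the substituted carbon at substituted nitrogen path, N1-C4 and N9-C7 are about equally far along. The two paths are about the same in the mean share of their change in bond order that the two forming bonds have made and the synchronicity, all at the transition state.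

The charges come next, bond by bond. Around N9-C4 the calculation finds a charge of -0.19 e on N9 at the transition state of the substituted carbon at terminal nitrogen path and a charge of -0.19 e on C4. Around N1-C7 stand a charge of -0.20 e on N1 and a charge of -0.05 e on C7. On the other path, N9-C7 shows a charge of -0.21 e on N9 at the transition state of the substituted carbon at substituted nitrogen path and a charge of -0.02 e on C7. Its partner N1-C4 shows a charge of -0.17 e on N1 and a charge of -0.22 e on C4. The terminal nitrogen can be followed directly across the pair: the charge on N1 at the transition state of the substituted carbon at substituted nitrogen path, -0.17 e, is more positive than that at the transition state of the substituted carbon at terminal nitrogen path, -0.20 e.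

A last comparison uses the barriers from the method that supplied the geometries. One path has a barrier on the substituted carbon at terminal nitrogen path of 13.1 kcal/mol in electronic energy above the separated molecules at B3LYP-D3(BJ)/def2-SVP in the gas phase. The other has a barrier on the substituted carbon at substituted nitrogen path of 12.1 kcal/mol in electronic energy above the separated molecules at B3LYP-D3(BJ)/def2-SVP in the gas phase.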